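Start with the bonds that have to be made and broken in `C[CH2:1][OH:9].CCC[C:4](COC)=[O:7]>>C[CH:1]=[O:9].CCC[C@H:4](COC)[OH:7]`. H1-C4 and H9-O7 are the two new bonds, and H1-C1 and O9-H9 are the two that break. Read the left side with me. C1 carries O9 and H1, and O9 carries H9. C4 is the carbonyl carbon, with a propyl chain and a methoxymethyl group on it, and O7 is its oxygen. So H1 has to travel from C1 to C4, and H9 from O9 to O7. Now look at the right side: C1-O9 rises to a double bond and C4-O7 drops to a single bond.

The step drawn here, read from left to right, is an uncatalysed transfer of two hydrogens from an alcohol to a carbonyl group.

What do you want to know about this step? How high is the saddle point between the two sides, and how far apart do those sides lie in energy? And how much does each number depend on the level you pick?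

The saddle point and the minima on both sides were optimised at B3LYP-D3(BJ)/def2-SVP, and that is where we begin. Every other level here is a single point on those geometries. The setting, unless another is named: electronic energy, B3LYP-D3(BJ)/def2-SVP, the gas phase, with a barrier measured from the separated molecules.

So how high is the saddle point? The calculation finds a barrier of 18.9 kcal/mol in electronic energy above the separated molecules at B3LYP-D3(BJ)/def2-SVP in the gas phase. And the two sides? Between them you have a reaction energy that comes to 0.3 kcal/mol in electronic energy between the separate, relaxed molecules of the two sides at B3LYP-D3(BJ)/def2-SVP in the gas phase.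

Now keep those geometries and turn to the next level. What do you get for the saddle point? On those geometries you get a barrier of 27.0 kcal/mol in electronic energy above the separated molecules at M06-2X/6-311+G(d,p)//B3LYP-D3(BJ)/def2-SVP in the gas phase. For the two sides you get a reaction energy that comes to 0.6 kcal/mol in electronic energy between the separate, relaxed molecules of the two sides at M06-2X/6-311+G(d,p)//B3LYP-D3(BJ)/def2-SVP in the gas phase. How large is the shift against the level of the geometry? Going from B3LYP-D3(BJ)/def2-SVP to M06-2X/6-311+G(d,p)//B3LYP-D3(BJ)/def2-SVP, in electronic energy in the gas phase, raises the barrier, counted from the separated molecules, by 8.1 kcal/mol.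

One level remains, on those same geometries. What does the saddle point come to there? On the same geometries you find a barrier of 25.3 kcal/mol in electronic energy above the separated molecules at M06-2X/6-31G(d)//B3LYP-D3(BJ)/def2-SVP in the gas phase. For the two sides you have a reaction energy that comes to 0.3 kcal/mol in electronic energy between the separate, relaxed molecules of the two sides at M06-2X/6-31G(d)//B3LYP-D3(BJ)/def2-SVP in the gas phase. And the shift against the level of the geometry? Going from B3LYP-D3(BJ)/def2-SVP to M06-2X/6-31G(d)//B3LYP-D3(BJ)/def2-SVP, in electronic energy in the gas phase, raises the barrier, counted from the separated molecules, by 6.4 kcal/mol.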